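What happens when a five-membered ring diene with a methyl group meets an aldehyde with an acetoxymethyl group: which paths are open, and how high is the barrier on each?

All four paths start from the same two molecules, the diene `C[C:1]1=[CH:5]C[CH:6]=[CH:8]1` and the aldehyde `CC(=O)OC[CH:9]=[O:7]`. Let us read them slowly. In the diene, C1 carries the methyl group and is double-bonded to C5, C8 is double-bonded to C6, and a ring methylene links C5 to C6. In the aldehyde, C9 is double-bonded to O7 and carries the acetoxymethyl group.

C5 and C6 are the two ends of the diene that can take up C9 and O7, and here comes the fork. On the two meta paths, C5-C9 and C6-O7 form. On the two para paths, C6-C9 and C5-O7 form. Each of these pairs also goes by two names, exo and endo, and that makes four paths. Here is the exo meta path as drawn: `C[C:1]1=[CH:5]C[CH:6]=[CH:8]1.CC(=O)OC[CH:9]=[O:7]>>CC(=O)OC[C@H:9]1[C@H:5]2C[C@H:6]([CH:8]=[C:1]2C)[O:7]1`. The endo para path ends in `CC(=O)OC[C@H:9]1[O:7][C@@H:5]2C[C@H:6]1[CH:8]=[C:1]2C`, the exo para path in `CC(=O)OC[C@H:9]1[O:7][C@H:5]2C[C@@H:6]1[CH:8]=[C:1]2C` and the endo meta path in `CC(=O)OC[C@@H:9]1[O:7][C@@H:6]2[CH:8]=[C:1](C)[C@H:5]1C2`. In the meta products, C9 is bonded to C5, the ring atom next to C1; in the para products, O7 holds that place. On each path, C1-C8 rises to a double bond, C5-C1 drops to a single bond, C8-C6 drops to a single bond and C9-O7 drops to a single bond. At each transition state the reacting atoms form a ring of six atoms.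

That leaves three open questions. How far has each new bond come at each transition state? Which end of the diene, and which of the two names, goes with the lowest barrier? And how do the two new bonds compare on each path?

A word on terms: by bond order is meant the Wiberg bond order in the IAO basis, at B3LYP-D3(BJ)/def2-SVP.

Take the exo meta path. Its optimised saddle point has lengths of 1.94 Å for C5-C9 and 2.17 Å for C6-O7 at the transition state of the exo meta path. There, C5-C9 has covered 54% of the way to its product bond order, and C6-O7 has covered 31% of the way to its product bond order.

Now the endo para path, where the calculation locates lengths of 1.97 Å for C6-C9 and 2.11 Å for C5-O7 at the transition state of the endo para path. On this path, C6-C9 has covered 53% of the way to its product bond order, and C5-O7 has covered 34% of the way to its product bond order.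

The exo para path comes next, with lengths of 1.98 Å for C6-C9 and 2.12 Å for C5-O7 at the transition state of the exo para path. Here, C6-C9 has covered 53% of the way to its product bond order, and C5-O7 has covered 35% of the way to its product bond order.

Last comes the endo meta path, which shows lengths of 1.96 Å for C5-C9 and 2.11 Å for C6-O7 at the transition state of the endo meta path. In this structure, C5-C9 has covered 53% of the way to its product bond order, and C6-O7 has covered 34% of the way to its product bond order.

Now the energies. The setting, unless another is named: electronic energy, ωB97M-V/def2-TZVP//B3LYP-D3(BJ)/def2-SVP, the gas phase, with a barrier measured from the separated molecules. How high is each barrier? In rising order of the barrier in electronic energy above the separated molecules at ωB97M-V/def2-TZVP//B3LYP-D3(BJ)/def2-SVP in the gas phase: the endo meta path, 16.6 kcal/mol; the exo meta path, 18.1 kcal/mol, and the endo para path, 18.2 kcal/mol, about the same; the exo para path, 20.0 kcal/mol. The series shows a range of 3.4 kcal/mol between the lowest and the highest value of the barrier in electronic energy above the separated molecules at ωB97M-V/def2-TZVP//B3LYP-D3(BJ)/def2-SVP in the gas phase in the series.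

Set the two meta paths side by side, and the endo meta path is favoured over the exo meta path, of the paths computed. In numbers, the barrier in electronic energy above the separated molecules at ωB97M-V/def2-TZVP//B3LYP-D3(BJ)/def2-SVP in the gas phase of the exo meta path lies 1.5 kcal/mol above that of the endo meta path. Keeping the endo name and changing the end of the diene, the barrier in electronic energy above the separated molecules at ωB97M-V/def2-TZVP//B3LYP-D3(BJ)/def2-SVP in the gas phase of the endo para path lies 1.6 kcal/mol above that of the endo meta path. Between the two paths that differ in both respects, the barrier in electronic energy above the separated molecules at ωB97M-V/def2-TZVP//B3LYP-D3(BJ)/def2-SVP in the gas phase of the endo meta path lies 3.4 kcal/mol below that of the exo para path.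

Which new bond has come further on each path? For the meta pair, at the transition state of the exo meta path, C6-O7 is less advanced than C5-C9, and C5-C9 is further along than C6-O7 at the transition state of the endo meta path. For the para pair, at the transition state of the endo para path, C5-O7 is less advanced than C6-C9, and at the transition state of the exo para path, C5-O7 is less advanced than C6-C9.

Where along its path does each saddle point stand? In the calculation, the transition state is central in all four paths.

And what do the four products come to? In rising order of the reaction energy in electronic energy between the separate, relaxed molecules of the two sides at ωB97M-V/def2-TZVP//B3LYP-D3(BJ)/def2-SVP in the gas phase: the endo meta path, -14.8 kcal/mol, and the endo para path, -14.8 kcal/mol, and the exo meta path, -14.4 kcal/mol, and the exo para path, -14.1 kcal/mol, about the same.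

The two meta paths also come with a barrier of 12.3 kcal/mol in electronic energy above the separated molecules at B3LYP-D3(BJ)/def2-SVP in the gas phase on the endo meta path and a barrier of 14.2 kcal/mol in electronic energy above the separated molecules at B3LYP-D3(BJ)/def2-SVP in the gas phase on the exo meta path. The two para paths come with a barrier of 13.5 kcal/mol in electronic energy above the separated molecules at B3LYP-D3(BJ)/def2-SVP in the gas phase on the endo para path and a barrier of 15.9 kcal/mol in electronic energy above the separated molecules at B3LYP-D3(BJ)/def2-SVP in the gas phase on the exo para path.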